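In `C[CH:7]=[N+:4]=[N-:5].c1cc([C:8]#[CH:3])ccn1>>C[C@@H:7]1[N:4]=[N:5][C:8](c2ccncc2)=[CH:3]1`, two bonds have to be made, C7-C3 and N5-C8, and none is broken outright. As drawn, from left to right, this step is a 1,3-dipolar cycloaddition of a diazo compound to an alkyne. The left side holds two molecules. One is diazoethane: C7 bears a methyl group and one hydrogen and is double-bonded to N4, which carries a formal positive charge, while N5, at the end of the chain, carries a formal negative charge. The other is an alkyne: C3 and C8 share the triple bond, C3 bears one hydrogen, and C8 is attached to the ring carbon opposite the nitrogen of a pyridine ring. The right side holds one molecule with no formal charges, and its new ring has five atoms: C7, N4, N5, C8 and C3, in that order. Of the two new bonds, one joins carbon to carbon and the other joins nitrogen to carbon. C7-N4 drops to a single bond. C3-C8 is a double bond on the product side, and a second double bond in the ring joins N4 to N5. C7 has four different neighbours in the product, namely the methyl group, hydrogen, N4 and C3, and it is drawn with one definite configuration.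

Both levels are run on one set of geometries, from B3LYP-D3(BJ)/def2-SVP; reaction energies are differences between the separate, relaxed molecules of the two sides; all energies are electronic energies in the gas phase. From M06-2X/def2-TZVP to ωB97M-V/def2-TZVP this step's reaction energy goes from -55.3 kcal/mol to -60.1 kcal/mol: the reaction energy shifts by -4.8 kcal/mol. In this class, with 479 steps counted, the median shift is -5.3 kcal/mol and eight of ten fall between -6.2 kcal/mol and -4.4 kcal/mol; this step, one of those counted, lies inside that span. With a further step of this class in hand, take 5.3 kcal/mol off its reaction energy at M06-2X/def2-TZVP to estimate the one at ωB97M-V/def2-TZVP; 0.9 kcal/mol is the margin (how far that span reaches from its median); the margin tells how well the one level can stand in for the other in this class, not how accurate either is. On this step: -55.3 kcal/mol less 5.3 kcal/mol gives -60.6 kcal/mol, where ωB97M-V/def2-TZVP gives -60.1 kcal/mol, a gap of 0.5 kcal/mol, inside the margin.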